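`Cc1ccc(/[CH:8]=[CH:5]/[C:6](C)(C)[S:3][C:4]#[N:7])cc1>>Cc1ccc([C@H:8]([CH:5]=[C:6](C)C)[N:7]=[C:4]=[S:3])cc1`

`C[C:6](C)(/[CH:5]=[CH:8]/c1c(F)c(F)c(F)c(F)c1F)[S:3][C:4]#[N:7]>>C[C:6](C)=[CH:5][C@@H:8](c1c(F)c(F)c(F)c(F)c1F)[N:7]=[C:4]=[S:3]`

Read from left to right, both reactions drawn here are of one class: each is a [3,3]-sigmatropic rearrangement of an allylic cyanate or thiocyanate to an isocyanate or isothiocyanate.

The single change between the two structures is the aryl ring on C8: a 4-methylphenyl group in the 4-methylphenyl member, a pentafluorophenyl group in the pentafluorophenyl member. Each reactant is an allylic thiocyanate. C6 carries two methyl groups, the sulfur atom S3 and the alkene carbon C5. C5 is joined by a trans double bond to C8, which bears the aryl ring and one hydrogen. S3 is bonded to C4, and C4 is joined to the terminal nitrogen N7 by a triple bond.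

In both members N7-C8 forms and S3-C6 breaks. The bonds between these two sites are redrawn in the same step: C6-C5 rises to a double bond, C5-C8 drops to a single bond, C4-S3 rises to a double bond, and N7-C4 drops from a triple to a double bond. The reacting atoms S3, C4, N7, C8, C5 and C6 form a ring of six atoms at the transition state. The changed group stands outside that ring, attached directly to C8, an atom that gains a bond.

Each product is an allylic isothiocyanate. C8 holds hydrogen, the aryl ring, N7 and C5, and the alkene lies between C5 and C6, with the two methyl groups on C6.

No structure is optimised anew for either level: the geometries are those of B3LYP-D3(BJ)/def2-SVP; electronic energy and the gas phase apply to every barrier here; the two barriers have the same kind of zero: the reactant at its lowest located minimum; at 1.0 kcal/mol or less a gap counts as too close to call.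

For the 4-methylphenyl member the barrier at B3LYP-D3(BJ)/def2-SVP is 13.3 kcal/mol, for the pentafluorophenyl member it is 14.9 kcal/mol; between the two lies a gap of 1.6 kcal/mol, the 4-methylphenyl member being the lower.

At ωB97M-V/def2-TZVP one finds a barrier of 22.2 kcal/mol for the 4-methylphenyl member and of 24.1 kcal/mol for the pentafluorophenyl member: the 4-methylphenyl member has the lower barrier, by 1.9 kcal/mol.

With the change of level the 4-methylphenyl member's barrier moves by +8.9 kcal/mol and the pentafluorophenyl member's by +9.2 kcal/mol; taken as the pentafluorophenyl member's barrier less the 4-methylphenyl member's, the gap is +1.6 kcal/mol at B3LYP-D3(BJ)/def2-SVP and +1.9 kcal/mol at ωB97M-V/def2-TZVP, a move of 0.3 kcal/mol.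

Among 209 counted pairs that 152 reactions of the class form, the sizes of the moves have these medians: 5.1 kcal/mol for a barrier, 0.7 kcal/mol for a gap; for eight of ten gaps the move is 1.5 kcal/mol or less; the order that is called at B3LYP-D3(BJ)/def2-SVP, in 143 pairs, stands at ωB97M-V/def2-TZVP in 128, is turned round in none and is too close to call in 15; the count takes in this pair too.

As for a further pair of this class, the gap at B3LYP-D3(BJ)/def2-SVP stands for the gap at ωB97M-V/def2-TZVP, give or take 1.5 kcal/mol in eight cases of ten; a barrier by itself moves by 5.1 kcal/mol in the median, at least twice as far as a gap (0.7 kcal/mol); these numbers leave aside how near either level comes to the truth.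

Here the gap moves by 0.3 kcal/mol, which is within the allowance of 1.5 kcal/mol; the 4-methylphenyl member has the lower barrier at B3LYP-D3(BJ)/def2-SVP and at ωB97M-V/def2-TZVP alike: the order holds.

How often such an estimate holds was counted on some computed cases of the class; for further cases it may hold less often.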